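I look at what sits on the reacting atoms in `CO[C:9]1=[CH:7]C[CH:8]=[CH:3]1.CCC[CH:1]=[O:6]>>CCC[C@H:1]1[C@H:7]2C[C@H:8]([CH:3]=[C:9]2OC)[O:6]1`. A methoxy group sits on C9, right beside C7. C1 carries a propyl group and a hydrogen, and it is double-bonded to O6. A ring methylene links C7 to C8. I mark the new bonds: C7-C1 forms and C8-O6 forms. C9-C3 rises to a double bond. C7-C9 drops to a single bond. C3-C8 drops to a single bond. C1-O6 drops to a single bond.

The step drawn here, read from left to right, is a hetero-Diels-Alder reaction of a diene with a heterodienophile.

I fix the structures now. The saddle point and the minima on both sides were optimised at B3LYP-D3(BJ)/def2-SVP. Every other level is a single point on those structures. The saddle point is exo, with propyl as the reference group, and its reacting atoms form a ring of six atoms.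

Three questions, then. How high is the saddle point at the geometry's own level? What does each other level give? How far does each stand from that starting value?

Here the level is B3LYP-D3(BJ)/def2-SVP in the gas phase, energies are told in electronic energy and a barrier is measured from the separated molecules, save where something else is named. The step carries a barrier of 15.8 kcal/mol above the separated molecules, in electronic energy at B3LYP-D3(BJ)/def2-SVP in the gas phase.

Now the other levels, one functional after another. I begin with a barrier of 22.2 kcal/mol above the separated molecules, in electronic energy at B3LYP/6-31G(d)//B3LYP-D3(BJ)/def2-SVP in the gas phase. Same functional, another basis set: here I get a barrier of 23.3 kcal/mol above the separated molecules, in electronic energy at B3LYP/def2-SVP//B3LYP-D3(BJ)/def2-SVP in the gas phase. A new functional brings a barrier of 18.4 kcal/mol above the separated molecules, in electronic energy at ωB97X-D/def2-SVP//B3LYP-D3(BJ)/def2-SVP in the gas phase. Its second basis set brings a barrier of 20.2 kcal/mol above the separated molecules, in electronic energy at ωB97X-D/6-311+G(d,p)//B3LYP-D3(BJ)/def2-SVP in the gas phase. The remaining functional brings a barrier of 19.8 kcal/mol above the separated molecules, in electronic energy at ωB97M-V/def2-TZVP//B3LYP-D3(BJ)/def2-SVP in the gas phase.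

Now I turn to the far end of the path. How do the two sides compare? I start again from the geometry's own level, with a reaction energy of -10.0 kcal/mol between the separate, relaxed molecules of the two sides, in electronic energy at B3LYP-D3(BJ)/def2-SVP in the gas phase. Then I take a reaction energy of -4.4 kcal/mol between the separate, relaxed molecules of the two sides, in electronic energy at B3LYP/6-31G(d)//B3LYP-D3(BJ)/def2-SVP in the gas phase. Next comes a reaction energy of -3.3 kcal/mol between the separate, relaxed molecules of the two sides, in electronic energy at B3LYP/def2-SVP//B3LYP-D3(BJ)/def2-SVP in the gas phase. The new functional brings a reaction energy of -14.8 kcal/mol between the separate, relaxed molecules of the two sides, in electronic energy at ωB97X-D/def2-SVP//B3LYP-D3(BJ)/def2-SVP in the gas phase. Its second basis set brings a reaction energy of -10.6 kcal/mol between the separate, relaxed molecules of the two sides, in electronic energy at ωB97X-D/6-311+G(d,p)//B3LYP-D3(BJ)/def2-SVP in the gas phase. I close this row with a reaction energy of -12.5 kcal/mol between the separate, relaxed molecules of the two sides, in electronic energy at ωB97M-V/def2-TZVP//B3LYP-D3(BJ)/def2-SVP in the gas phase.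

Back to the barrier, and to the gaps, in the same order. I begin with the basis set I took at the start: going from B3LYP-D3(BJ)/def2-SVP to B3LYP/6-31G(d)//B3LYP-D3(BJ)/def2-SVP, in electronic energy in the gas phase, raises the barrier, counted from the separated molecules, by 6.4 kcal/mol (this shift includes the effect of dropping the dispersion correction). Now the dispersion term: at B3LYP-D3(BJ)/def2-SVP, in electronic energy, the D3(BJ) dispersion term lowers the barrier, counted from the separated molecules, by 7.5 kcal/mol. On to the next functional: going from B3LYP-D3(BJ)/def2-SVP to ωB97X-D/def2-SVP//B3LYP-D3(BJ)/def2-SVP, in electronic energy in the gas phase, raises the barrier, counted from the separated molecules, by 2.6 kcal/mol. With its second basis set, going from B3LYP-D3(BJ)/def2-SVP to ωB97X-D/6-311+G(d,p)//B3LYP-D3(BJ)/def2-SVP, in electronic energy in the gas phase, raises the barrier, counted from the separated molecules, by 4.4 kcal/mol. I finish with the remaining functional: going from B3LYP-D3(BJ)/def2-SVP to ωB97M-V/def2-TZVP//B3LYP-D3(BJ)/def2-SVP, in electronic energy in the gas phase, raises the barrier, counted from the separated molecules, by 4.0 kcal/mol.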